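Read the groups off the drawing first: `C[c:1]1[n:4][cH:5][cH:3][n:7][n:10]1.CC(=O)N[CH:11]=[CH2:8]>>CC(=O)N[C@@H:11]1[C@H:3]2[CH:5]=[N:4][C@:1](C)([N:10]=[N:7]2)[CH2:8]1`. The step drawn here, read from left to right, is a Diels-Alder reaction of an azine with an alkene. On the left stands a triazine, a six-membered ring of C1, N4, C5, C3, N7 and N10. A methyl group sits on C1, whose ring neighbours are N4 and N10. C3 carries a hydrogen, and its ring neighbours are C5 and N7. The partner is a vinyl acetamide: C11 carries a hydrogen and the acetamide nitrogen, and C8 is the methylene end of the double bond. On the right stands a bicyclic adduct. C1-C8 is a new bond, joining the methyl-bearing carbon to the methylene end. C3-C11 is the other new bond, joining the hydrogen-bearing ring carbon to the carbon with the acetamide nitrogen. No pair of bonded atoms comes apart. C1 and C3 are the bridgeheads, linked by three two-atom bridges: N4 and C5, N10 and N7, C8 and C11. C8-C11 drops to a single bond. N10-N7 rises to a double bond, and N4-C5 rises to a double bond. C1-N4, C1-N10, N7-C3 and C5-C3 are drawn single in the product. The geometries come from B3LYP-D3(BJ)/def2-SVP and stay the same at both levels; each reaction energy is taken between the separate, relaxed molecules of the two sides; the comparison is of electronic energies in the gas phase. At M06-2X/def2-TZVP this step's reaction energy is -12.6 kcal/mol; at ωB97M-V/def2-TZVP it is -16.1 kcal/mol: the reaction energy shifts by -3.5 kcal/mol. Within the class, over 586 counted steps, shifts run from -3.7 kcal/mol to -2.6 kcal/mol in eight cases of ten, with a median of -3.1 kcal/mol; this step is among those counted and lies inside that span. With a further step of this class in hand, its reaction energy at M06-2X/def2-TZVP less 3.1 kcal/mol stands for the one at ωB97M-V/def2-TZVP; the margin is 0.6 kcal/mol, as far as that span reaches from the median; the margin tells how well the one level can stand in for the other in this class, not how accurate either is. Worked on this step, -12.6 kcal/mol less 3.1 kcal/mol makes -15.7 kcal/mol, against -16.1 kcal/mol at ωB97M-V/def2-TZVP, 0.4 kcal/mol away, inside the margin.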